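Look at what sits on and next to the reacting atoms in this step: `C[C:7]1=[C:8](c2ccccc2F)[CH2:5][CH:9]=[CH:11][CH2:6]1>>C[c:7]1[c:8](-c2ccccc2F)[cH:5][cH:9][cH:11][cH:6]1.[H][H]`. The step drawn here, read from left to right, is a loss of dihydrogen from a cyclohexa-1,4-diene to an arene.

Start with the six-membered carbon ring of the reactant. What do you see on it? C7 carries a methyl group, and C8 carries a phenyl ring with a fluorine on the carbon next to its point of attachment. C7 and C8 are joined by a double bond. Beside C8 stands C5, a methylene carbon, and beside C7 stands C6, a methylene carbon as well. What are the neighbours of these two? C5 has C8 and C9, and C6 has C7 and C11. C9 and C11 each bear one hydrogen and share the second double bond of the ring. You can walk from C5 to C6 by two paths, through C8 and C7 or through C9 and C11, so the two methylene carbons stand opposite each other across the ring.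

Which hydrogens leave? H5 leaves C5 and H6 leaves C6, and each methylene carbon keeps its other hydrogen. H5-C5 breaks, C6-H6 breaks, and the new bond H5-H6 forms, which gives one molecule of dihydrogen. And what of the ring bonds? C5-C8, C5-C9, C7-C6 and C6-C11 gain double-bond character, while C8-C7 and C11-C9, drawn double in the diene, become ring bonds of the arene. The product holds a new benzene ring, in which C5 and C6 each bear one hydrogen.

Counted from the reactant at its lowest located minimum: electronic energies, gas phase, geometries from B3LYP-D3(BJ)/def2-SVP throughout. At M06-2X/def2-TZVP this step's barrier is 50.2 kcal/mol, at ωB97M-V/def2-TZVP 49.7 kcal/mol: a move by -0.5 kcal/mol. Over 73 steps of the class, computed alike, that change has a median of -0.7 kcal/mol; its middle eight tenths run from -0.9 kcal/mol to -0.4 kcal/mol: this step lies inside that span. Add the class's median to a barrier at M06-2X/def2-TZVP: in eight of ten or more of these steps the sum lay within 0.3 kcal/mol of the barrier at ωB97M-V/def2-TZVP; on a next step of the class allow for as much. On this step itself 50.2 kcal/mol with the median added gives 49.5 kcal/mol, 0.2 kcal/mol from the 49.7 kcal/mol at ωB97M-V/def2-TZVP: within that allowance.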